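`c1(cc[c:5](-[c:1]2[n:9]([n:2]nn2)-[c:7]2[c:3](ccc[cH:6]2)[C:4](=O)O)cc1)OS(=O)(=O)c1ccc(cc1)C`
`[c:10]1([c:14](cn[o:13]1)-[c:15]1ccccc1Cl)-[c:12]1[cH:17]cc(OC)c2[c:11]1cccc2`
`c1c[c:20](ccc1)-[n:26]1nc([c:23]([C:18](Nc2ccc(cc2)OC)=O)[c:19]1-[c:21]1[cH:24]ccc[c:25]1N)C`

A tetrazole ring and a benzene ring meet at N9-C7 in `c1(cc[c:5](-[c:1]2[n:9]([n:2]nn2)-[c:7]2[c:3](ccc[cH:6]2)[C:4](=O)O)cc1)OS(=O)(=O)c1ccc(cc1)C`, compound P, and a further benzene ring hangs from C1 of the tetrazole. The step, each time, is the passage of two linked aromatic rings through one plane. In each drawing to follow, the axis likewise runs from an azole ring to a carbocyclic aromatic ring. Next to the axis of compound P, C3 bears an acyl carbon, C6 bears a hydrogen, C1 bears an aryl ring and N2 is bare. The acyl carbon C4 belongs to a carboxylic acid, while the ring on C5 carries a sulfonate ester on its far side, and that ester leads through oxygen and sulfur to a methyl-bearing benzene ring. The energies and geometries rest on OrbMol v2 (a neural network potential). In the flat form of compound P C1 lines up with C6, and N2 with C3, and the twist about N9-C7 of compound P goes from about 65° in the starting form to 1° at the top of the barrier and to about 70° in the final form. Where C1 of compound P passes C6, C5···H6 closes to 2.35 Å at the top of the barrier. A turn about C5-C1 of compound P comes with the motion, and a turn about C3-C4 of compound P comes with the motion.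

An isoxazole ring meets a naphthalene at C10-C12 in `[c:10]1([c:14](cn[o:13]1)-[c:15]1ccccc1Cl)-[c:12]1[cH:17]cc(OC)c2[c:11]1cccc2`, compound Q, and a methoxy group stands opposite C12 in the same six-carbon ring of the naphthalene. Next to the axis of compound Q, C11 belongs to a fused ring, C17 bears a hydrogen, C14 bears an aryl ring and O13 is bare. The aryl ring on C14 is a benzene ring with chlorine on the carbon beside C15. In the flat form of compound Q C14 lines up with C17, and O13 with C11, and the twist about C10-C12 of compound Q goes from about 50° in the starting form to 2° at the top of the barrier and to about 55° in the final form. On the edge where C14 of compound Q faces C17, the closest contact at the top of the barrier is C15···H17 at 2.33 Å. A turn about C14-C15 of compound Q comes with the motion. The potential was trained to match ωB97M-V in def2-TZVPD.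

A pyrazole ring meets a benzene ring at C19-C21 in `c1c[c:20](ccc1)-[n:26]1nc([c:23]([C:18](Nc2ccc(cc2)OC)=O)[c:19]1-[c:21]1[cH:24]ccc[c:25]1N)C`, compound R, and a methyl group occupies the remaining carbon of the pyrazole. Of the four atoms beside the axis of compound R, N26 bears an aryl ring, C23 bears an acyl carbon, C24 bears a hydrogen and C25 bears an amino group. The acyl carbon C18 belongs to an amide whose nitrogen carries a benzene ring with a methoxy group opposite that nitrogen, and the aryl ring on N26 is a plain phenyl ring. Going through the plane brings C23 of compound R past C24 and N26 past C25, and the twist about C19-C21 of compound R moves from about 70° through 7° at the top of the barrier to about 85°. At the top of the barrier, where C23 of compound R meets C24, C18···H24 is down to 2.18 Å. The group joined through C18-C23 of compound R turns as well, and a turn about N26-C20 of compound R comes with the motion.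

With the groups around each axis set out, how do the barriers rank? Barriers count from the starting minimum, as gas-phase electronic energy. Rotation about N9-C7 takes a climb of 9.3 kcal/mol to the saddle point for compound P, and rotation about C10-C12 meets a saddle point 4.2 kcal/mol above the start for compound Q. Rotation about C19-C21 requires a climb of 22.3 kcal/mol to the saddle point for compound R. One starting conformer of each molecule was followed. End minus start of compound P is 0.3 kcal/mol, too little to call one the lower. The barriers rise in the order compound Q, compound P, compound R. End minus start of compound Q is 0.0 kcal/mol, too little to call one the lower. The molecules differ in more than the groups beside the axis. Counted from the start, the final form of compound R is 3.7 kcal/mol higher. Each molecule has a single computed saddle point here, and others may exist.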